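Let us start with what the forecaster could see and what it could not. It saw the two drawn molecules, the product, and which bonds change; it saw no number of the calculation. We put the same drawings on the board: `[CH:2]#[N+:9][O-:5].CC(=O)O[C:1]1=[CH:3]CCC1>>CC(=O)O[C@:1]12CCC[C@H:3]1[O:5][N:9]=[CH:2]2`. To fix the names, partner A is `[CH:2]#[N+:9][O-:5]`, which bears C2, O5 and N9, and partner B is `CC(=O)O[C:1]1=[CH:3]CCC1`, which bears C1 and C3. Partner A is a chain of three heavy atoms, with a formal positive charge on N9 and a formal negative charge on O5. Partner B is a five-membered carbocycle with one double bond, and the acetoxy group stands on C1, while C3 bears a hydrogen. In the product C2-C1 is a new bond and O5-C3 is a new bond, so a second five-membered ring is fused onto the carbocycle, and C1 ends up with four heavy-atom neighbours.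

Now the reasoning from the drawings alone. The forecaster reasoned that the ester oxygen on C1 pushes electron density toward C3, so that C3 should be the nucleophilic end of the alkene. It thought the carbon end of the three-atom chain to be its electrophilic end, and it judged that the natural pairing would join that carbon to C3. The forecaster concluded that the pairing as drawn is electronically mismatched, so the oxygen attack on C3 should develop more strongly. The carbon-carbon contact was expected to stay longer, since the forecaster pictured the acetoxy group and the quaternary centre as standing in the way at C1. For the barrier, the forecaster argued that additions of this kind onto plain alkenes go easily, and it expected the mismatch to add a little on top. The forecaster thought that a ring closure releasing much energy should pass its saddle point while both new bonds are still long.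

So we turn to the optimised saddle point, where the reacting atoms form a ring of five atoms and the path has a single stage. We take the carbon-carbon contact and find C2-C1 at 2.21 Å at the transition state. The forecast of 2.40 Å for C2-C1 is 0.19 Å longer than the calculated value. The other closing contact stands as O5-C3 at 2.33 Å. So the guess that the carbon-carbon contact would stay the longer of the two does not hold. On the oxygen side, the forecast of 2.20 Å for O5-C3 is 0.13 Å shorter than the calculated value and counts as a hit. For scale, the finished ring has C2-C1 at 1.51 Å at the product end of the path and O5-C3 at 1.45 Å.

How far have the bonds come at that geometry? A word on terms: by bond order is meant the Wiberg bond order in the IAO basis, by charge the IAO charge, at B3LYP-D3(BJ)/def2-SVP. In these terms C2-C1 has made 31% of its change in bond order at the transition state, and O5-C3 has made 24% of its change in bond order. By this measure the guess that the oxygen attack on C3 would develop more strongly does not hold. Over the pair, the two forming bonds have made 27% of their change in bond order on average, and the computed measure of evenness is a synchronicity of 0.88 at the transition state. The old bonds keep much of their order: we read a C1-C3 bond order of 1.54 at the transition state and a C2-N9 bond order of 2.15. Regarding where the saddle point lies along the path, the blind forecast that the transition state would be early holds: the saddle point is early.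

What about electrons passing between the two molecules? Here partner A has taken up 0.06 e of charge at the transition state.

Now the energies, and the convention comes before any of them: what follows is electronic energy at ωB97M-V/def2-TZVP on geometries from B3LYP-D3(BJ)/def2-SVP in the gas phase wherever nothing else is named, with each barrier counted from the complex of the two partners. We ask what the climb is made of. Bending the three-atom chain takes 19.6 kcal/mol of electronic energy to distort partner A into its transition-state shape at B3LYP-D3(BJ)/def2-SVP in the gas phase. The alkene side needs 7.5 kcal/mol of electronic energy to distort partner B into its transition-state shape at B3LYP-D3(BJ)/def2-SVP in the gas phase. Against these stands an electronic interaction energy of -16.9 kcal/mol between the two distorted partners at the transition state at B3LYP-D3(BJ)/def2-SVP in the gas phase. The far end of the path is reached with a -44.9 kcal/mol reaction energy in electronic energy between the minima at the two ends of the path at ωB97M-V/def2-TZVP//B3LYP-D3(BJ)/def2-SVP in the gas phase.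

What remains is the height of the climb itself. With the geometry's own functional we get a barrier of 20.1 kcal/mol in electronic energy above the complex of the two partners at B3LYP-D3(BJ)/def2-SVP in the gas phase. The value that we write at the bottom of the board is a barrier of 22.6 kcal/mol in electronic energy above the complex of the two partners at ωB97M-V/def2-TZVP//B3LYP-D3(BJ)/def2-SVP in the gas phase. The blind forecast of 14.0 kcal/mol for the barrier in electronic energy above the complex of the two partners at ωB97M-V/def2-TZVP//B3LYP-D3(BJ)/def2-SVP in the gas phase lies 8.6 kcal/mol under the calculated value.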